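`C/[C:3](C1OCCO1)=[S+:8]\[O-:5].FC(F)(F)[C:6]#[CH:7]`

Five atoms make up the ring in which the bonds change at the saddle point: C3, S8 and O5 from one partner, C6 and C7 from the other. The reaction as drawn is `C/[C:3](C1OCCO1)=[S+:8]\[O-:5].FC(F)(F)[C:6]#[CH:7]>>C[C@@:3]1(C2OCCO2)[S:8][O:5][C:6](C(F)(F)F)=[CH:7]1`.

Take the first partner the way a bench chemist reads it. C3 carries a methyl group and a dioxolane ring, attached through the ring carbon flanked by the two oxygens, and C3 is double-bonded to S8. S8 bears a formal plus charge and carries O5, which bears a formal minus charge. That makes the partner a sulfine, and the chain C3, S8, O5 is the three-atom unit of a cycloaddition. The other partner is a small terminal alkyne: C7 carries the hydrogen, C6 carries the trifluoromethyl group, and a triple bond joins the two.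

What has to happen? The two ends of the three-atom unit have to reach the two alkyne carbons. As drawn, C3 goes to C7, the carbon with the hydrogen, and O5 goes to C6, the carbon with the trifluoromethyl group. Two bonds form, C3-C7 and O5-C6, and no bond breaks outright. C3-S8 drops to a single bond and C7-C6 drops to a double bond. S8-O5 is drawn as a single bond on both sides, while the formal charges on S8 and O5 are gone in the product.

The product `C[C@:3]1(C2OCCO2)[CH:7]=[C:6](C(F)(F)F)[O:5][S:8]1` has a ring of five atoms: S8 bonded to O5, O5 to C6, C6 double-bonded to C7, C7 to C3, and C3 back to S8. C3 now carries four different groups, namely the methyl group, the dioxolane ring, S8 and C7, so it is a stereocentre. The dioxolane ring comes through untouched, and the trifluoromethyl group stays on C6.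

How high is the barrier to this ring closure?

No structure was relaxed in a solvent: each number there rests on single points at the gas-phase geometries and is set against the gas phase; energies are electronic, at B3LYP-D3(BJ)/def2-SVP, the barrier counted from the complex of the two partners; 0.5 kcal/mol or less counts as about the same. For this step the calculation finds a barrier of 17.2 kcal/mol in the gas phase. In acetonitrile the conductor-like model raises the barrier by 1.4 kcal/mol and SMD raises it by 0.6 kcal/mol. In toluene the conductor-like model raises the barrier by 0.7 kcal/mol and SMD raises it by 0.2 kcal/mol: the second counts as about the same as in the gas phase. Acetonitrile leaves the barrier 0.7 kcal/mol above where toluene leaves it, both in the conductor-like model. By charge is meant the IAO charge. The labelled atoms are C3, S8 and O5 of the sulfine and C6 and C7 of the alkyne: C3-C7 and O5-C6 form, C3-S8 drops to a single bond, C7-C6 drops to a double bond, and S8-O5 is drawn single on both sides. At the transition state the labelled atoms bear 0.40 e less charge, signs aside, than at the reactant end of the path. Of every 100 steps computed alike whose labelled atoms bear over 0.10 e less charge, signs aside, at the transition state, acetonitrile in the conductor-like model lowers the barrier in 31, leaves it about the same in 36 and raises it in 33: this step is one of the 33 with the higher barrier; in SMD acetonitrile raises this step's barrier.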